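`C[C:7](=[CH2:6])[CH2:8][S@@:9](C)=[N:5]C(=O)C#N`

Could you walk me through what this sulfur-nitrogen compound does along its reaction path?

Let us begin with what the drawing tells us. S9 carries a methyl group and the methylene carbon C8, and it is double-bonded to N5. N5 bears an acyl group, a carbonyl that carries a cyano group. C8 is joined to C7, which holds a methyl group and a double bond to the methylene end C6. The reaction as drawn is `C[C:7](=[CH2:6])[CH2:8][S@@:9](C)=[N:5]C(=O)C#N>>C[C:7]([CH2:6][N:5](C(=O)C#N)[S:9]C)=[CH2:8]`.

The step drawn here, read from left to right, is a [2,3] rearrangement of an allyl sulfilimine to an N-allyl sulfenamide.

Comparing the two sides, C6-N5 forms and C8-S9 breaks. C7-C8 rises to a double bond, and C6-C7 and N5-S9 each drop to a single bond.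

From these structures, one would expect the acyl group to dampen N5 and push the barrier up. The methyl on C7 was thought to enrich the alkene and make C6 a better partner for N5, though the latter is probably mistaken, since N5 is the nucleophilic end of the sulfilimine and a richer alkene is a poorer electrophile. The forecaster judged that these two effects would set the height of the barrier. The forecaster expected C8-S9 to change earlier than C6-N5 because sulfur should leave readily and the tamed nitrogen should close later. The forecaster thought the transition state should sit central overall. The forecaster pictured a single stage with one transition state and no intermediate.

Now we can follow the atoms. The level is B3LYP-D3(BJ)/def2-SVP in the gas phase, the energies are given in electronic energy and a barrier is counted from the minimum at the reactant end of the path, unless something else is named. Bond orders are Wiberg bond orders in the IAO basis.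

Take C6-N5 and C8-S9 on the way up: the point at 25% of the stretch of the path in which the bonds change has an electronic energy at B3LYP-D3(BJ)/def2-SVP in the gas phase of 8.9 kcal/mol above the minimum at the reactant end of the path, with 2.81 Å for C6-N5 (bond order 0.03), 1.96 Å for C8-S9 (0.79).

Where does the transition state lie? The transition state is reached at 56% of the stretch of the path in which the bonds change. On the progress of the bonds there, the blind forecast that the transition state would be central does not hold: the two forming and breaking bonds have made 37% of their change in bond order at the transition state, on average: by that measure (under 40% early, over 60% late) it is early; where it lies on the way, in per cent of the stretch, is another measure.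

How high is the climb? The calculation puts it at a 25.4 kcal/mol barrier in electronic energy above the minimum at the reactant end of the path at ωB97M-V/def2-TZVP//B3LYP-D3(BJ)/def2-SVP in the gas phase. Beside it stands a 14.0 kcal/mol barrier in electronic energy above the minimum at the reactant end of the path at B3LYP-D3(BJ)/def2-SVP in the gas phase. The blind forecast of 20.0 kcal/mol for the barrier in electronic energy above the minimum at the reactant end of the path at B3LYP-D3(BJ)/def2-SVP in the gas phase was 6.0 kcal/mol too high.

Do the bonds change together or one after the other? The blind forecast that C8-S9 would change before C6-N5 along the path holds: along the path C6-N5 lags behind C8-S9. C8-S9 reaches half of its change at 53% of the stretch of the path in which the bonds change. In the same stretch, C6-N5 reaches half of its change at 75% of that stretch.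

As for the form of the profile, the blind forecast that the path would run in one stage holds: the path runs in one stage.

Beyond the transition state, look again at C6-N5 and C8-S9: the point at 97% of the stretch of the path in which the bonds change has an electronic energy at B3LYP-D3(BJ)/def2-SVP in the gas phase of 7.8 kcal/mol below the minimum at the reactant end of the path, with 1.59 Å for C6-N5 (bond order 0.87), 2.84 Å for C8-S9 (0.04).

At 97% of that stretch the path is not yet at its end: the energy there lies 16.9 kcal/mol above the minimum at the product end of the path. The whole step has a reaction energy that comes to -24.7 kcal/mol in electronic energy between the minima at the two ends of the path at B3LYP-D3(BJ)/def2-SVP in the gas phase. A basis as small as def2-SVP describes oxidised sulfur poorly. On the same geometries the more reliable ωB97M-V/def2-TZVP gives this step a reaction energy of -16.5 kcal/mol.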